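Let us put on the board what the forecaster could see, and what it could see nothing of. It had the two drawn structures, `CO[CH:4]1C[N:7](C)C1` on the left and `CO[C-]1C[NH+](C)C1` on the right, the list of bonds that change, and the question. It had none of the calculated energies, distances or charges.

What do the drawings tell us? We have a ring of four atoms with one nitrogen, N7, which carries a methyl group. C4 is the ring carbon that carries the methoxy group and the hydrogen H4. C4 and N7 are not bonded to each other; each is joined to both methylene carbons, so they are the opposite corners of the ring. In this step C4-H4 breaks and N7-H4 forms. On the product side we draw a negative formal charge on C4 and a positive one on N7.

Now the forecast. The forecaster reasoned that a species with separated charges and no surroundings to steady them should lie high above the neutral amine. It thought that the methoxy group would give the carbanion only a small net help, and that the methyl group on nitrogen would add hardly anything. The forecaster concluded that the transition state should therefore look like the product. It also pictured the hydrogen bridging two atoms that are not bonded, in a four-center arrangement where the two bonds to hydrogen would lie away from a straight line. The forecaster expected that pulling a hydrogen of almost no acidity off carbon while bending the ring would cost a great deal, so that the barrier should be very large. For the geometry it guessed a hydrogen clearly detached from carbon and already close to its final distance from nitrogen.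

We turn to the calculation, beginning with geometry. The reacting atoms form a ring of four atoms at the saddle point, and the path runs in one stage. The calculation starts from a C4-H4 distance of 1.11 Å at the reactant end of the path and ends with an N7-H4 distance of 1.03 Å at the product end of the path. Between these, it gives 1.21 Å for N7-H4 and 1.63 Å for C4-H4 at the transition state.

How far have the bonds changed there? A word on definitions: the charges are IAO charges and the bond orders are of Wiberg's kind, in the IAO basis, at B3LYP-D3(BJ)/def2-SVP. The calculation finds that the two forming and breaking bonds have made 63% of their change in bond order on average at the transition state, with a synchronicity of 0.95 at the transition state. As for the sequence, along the path C4-H4 and N7-H4 change together. On the carbon, the calculation gives a charge of 0.10 e on C4 at the reactant end of the path and then a charge of -0.16 e on C4 at the transition state.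

Now we need energies, and their convention: barriers are counted from the minimum at the reactant end of the path; unless something else is named they are given in electronic energy, in the gas phase, at M06-2X/def2-TZVP//B3LYP-D3(BJ)/def2-SVP. The calculation gives a barrier of 78.5 kcal/mol in electronic energy above the minimum at the reactant end of the path at M06-2X/def2-TZVP//B3LYP-D3(BJ)/def2-SVP in the gas phase. For the whole step it gives a reaction energy of 67.1 kcal/mol in electronic energy between the minima at the two ends of the path at M06-2X/def2-TZVP//B3LYP-D3(BJ)/def2-SVP in the gas phase.

We can go through the guesses one at a time. On the height of the climb, the blind forecast of 75.0 kcal/mol for the barrier in electronic energy above the minimum at the reactant end of the path at M06-2X/def2-TZVP//B3LYP-D3(BJ)/def2-SVP in the gas phase came out 3.5 kcal/mol too low. On the look of the saddle point, the blind forecast that the transition state would be late holds: this is a late transition state. On the new bond to nitrogen, the blind forecast of 1.30 Å for N7-H4 at the transition state came out 0.09 Å too long, which counts as a hit. On the bond to carbon, the forecast of 1.45 Å for C4-H4 came out 0.18 Å too short.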